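Take the step as drawn, `COc1cccc([N+:3]([CH-:9][CH:8]=[CH2:5])=[CH2:4])c1>>COc1cccc([N:3]2[CH:9]=[CH:8][CH2:5][CH2:4]2)c1`, and read off which groups sit on the reacting atoms. N3 carries the formal positive charge and three substituents: a benzene ring with a methoxy group meta to the nitrogen, the methylene carbon C4, and C9. The bond from N3 to C4 is drawn double. C9 has one hydrogen and the formal negative charge, and its other neighbour is C8. C8 also has one hydrogen and is double-bonded to the methylene carbon C5. You therefore have a chain of five atoms, C4, N3, C9, C8 and C5, with a methylene carbon at each end.

What must change? The two ends join: C4-C5 forms. N3-C4 drops to a single bond, C8-C5 drops to a single bond, and C9-C8 rises to a double bond. No hydrogen moves: C4 and C5 keep two each, C8 and C9 one each. The product as drawn has a five-membered ring with the nitrogen in it, the substituted benzene ring stays on that nitrogen, and neither formal charge remains. As drawn, from left to right, this step is a 1,5-electrocyclisation of a C-vinyl azomethine ylide.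

The structures give you the bonds; the energies they leave open, and you will ask for those as we walk along the path. For what comes, energies are given in electronic energy at B3LYP-D3(BJ)/def2-SVP in the gas phase, unless something else is named, and a barrier is counted from the minimum at the reactant end of the path. And by bond order is meant the Wiberg bond order in the IAO basis. The path has a single stage.

Now look at the atoms C4 and C5. 1% into the stretch of the path in which the bonds change, the electronic energy at B3LYP-D3(BJ)/def2-SVP in the gas phase stands at 4.7 kcal/mol above the minimum at the reactant end of the path; C4-C5 is 2.83 Å long (bond order 0.22).

How high is the climb? The calculation finds a barrier in electronic energy above the minimum at the reactant end of the path at B3LYP-D3(BJ)/def2-SVP in the gas phase that comes to 8.8 kcal/mol. Right beside it stands a barrier in electronic energy above the minimum at the reactant end of the path at ωB97M-V/def2-TZVP//B3LYP-D3(BJ)/def2-SVP in the gas phase that comes to 8.2 kcal/mol.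

Where does the transition state lie? The transition state comes at 34% of the stretch of the path in which the bonds change. How far has the bond change come at that saddle point? Judged by how far the bond change has come at the transition state, 31% (under 40% early, over 60% late), the transition state is early; the per cent of the stretch says where it lies on the way, which is another measure. And where along the stretch does C4-C5 reach the midpoint of its change? C4-C5 reaches half of its change at 48% of the stretch of the path in which the bonds change.

Turn once more to the atoms C4 and C5. 100% into the stretch of the path in which the bonds change, the electronic energy at B3LYP-D3(BJ)/def2-SVP in the gas phase stands at 29.2 kcal/mol below the minimum at the reactant end of the path; C4-C5 is 1.74 Å long (bond order 0.96). The point at 100% of that stretch is not the path's end: its energy stands 13.8 kcal/mol above the minimum at the product end of the path. The step comes out with a -43.0 kcal/mol reaction energy in electronic energy between the minima at the two ends of the path at B3LYP-D3(BJ)/def2-SVP in the gas phase.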